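Student: Which atoms of this pyrone and this alkyne join up, and what sits at them?

Tutor: Start with the groups at the reacting atoms, which the drawing gives directly: `O=c1o[cH:9][c:5](C(F)(F)F)[cH:8][cH:6]1.O=[N+]([O-])c1ccc([C:2]#[CH:1])cc1>>O=C1O[C@H:9]2[C:5](C(F)(F)F)=[CH:8][C@@H:6]1[CH:1]=[C:2]2c1ccc([N+](=O)[O-])cc1`. As drawn, from left to right, this step is a Diels-Alder reaction of a 2-pyrone with an alkyne.

The left side holds two molecules. One is the pyrone, a six-membered ring of five carbons and one oxygen, with a carbonyl group on a carbon beside that oxygen. Its reacting atoms are C6 and C9. C9 is bonded to the ring oxygen and carries one hydrogen, while C6 is bonded to the carbonyl carbon and also carries one hydrogen. The trifluoromethyl group stands on C5, next to C9. The other molecule is the alkyne, whose C1 end carries a hydrogen and whose C2 end carries a para-nitrophenyl group.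

The right side holds a single molecule, the product. Two bonds are new there: C6-C1 forms, and C9-C2 forms. C9 now links C5, with its trifluoromethyl group, to C2, with its para-nitrophenyl group. Written with alternating bonds, the pyrone has double bonds at C5-C9 and C6-C8 and a single bond at C8-C5. In the product, C5-C9 drops to a single bond, C6-C8 drops to a single bond, and C8-C5 rises to a double bond. C1-C2, a triple bond in the alkyne, is a double bond in the product. C6 and C9 are now bridgeheads, linked through the carbonyl carbon and ring oxygen, through C8 and C5, and through C1 and C2.

A reaction energy here is the product side's energy less the reactant side's, taken between the separate, relaxed molecules of the two sides; throughout this class two molecules become one; a single level serves throughout, B3LYP-D3(BJ)/def2-SVP in the gas phase, for geometries and harmonic frequencies too. This step's reaction energy is -38.7 kcal/mol in electronic energy and -34.4 kcal/mol with zero-point energy: a correction of +4.3 kcal/mol. The correction is a change in zero-point energy, the energy that every vibration keeps even at absolute zero: one molecule made from two has more vibrations than the two had together. Whatever the class, over 22,029 computed steps in which two molecules become one, the largest with 28 non-hydrogen atoms, the correction has a median of +4.5 kcal/mol, and four in five lie between +3.4 kcal/mol and +5.6 kcal/mol; so a step of no known class is estimated by its electronic reaction energy plus 4.5 kcal/mol, with 1.1 kcal/mol as the margin. That count is mostly of cycloadditions, though, and a whole class of any kind can lie outside its margin. For the 389 steps counted in this class alone the correction has a median of +4.1 kcal/mol and spans +3.7 kcal/mol to +4.6 kcal/mol in four cases of five; this step's own correction lies inside that range. For a further step of the class: add 4.1 kcal/mol to its electronic reaction energy to obtain the one with zero-point energy; margin 0.5 kcal/mol, that range's farthest reach from its median; such a margin covers the correction alone and says nothing of how accurate either reaction energy is. For this step the count of molecules alone leads to -34.2 kcal/mol, the calculation to -34.4 kcal/mol: a gap of 0.2 kcal/mol, inside the count's margin of 1.1 kcal/mol. By the class's rule the estimate is -38.7 kcal/mol plus 4.1 kcal/mol, or -34.6 kcal/mol: a gap of 0.2 kcal/mol to the computed -34.4 kcal/mol, inside that rule's margin of 0.5 kcal/mol; on this step neither rule is the closer.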